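Let us put the reactant end on the board, with every bond still as drawn. On one side we have a bare fluoride ion, `[F-:9]`, carrying its formal negative charge. On the other we have `FC(F)(F)[CH2:6][Br:8]`: a methylene carbon, C6, that holds two hydrogens, the bromine Br8 and a trifluoromethyl group. The products are `FC(F)(F)[CH2:6][F:9]` and a bromide ion, `[Br-:8]`. Comparing the two sides, we count two changes at one carbon. F9-C6 forms. C6-Br8 breaks. The trifluoromethyl group is drawn the same on both sides, and the formal charge passes from fluorine to bromine.

What do we want to know as we walk along? How high is the climb? Where on the path does the transition state lie? Does the path have one stage or several? And where does each of the two bonds reach the midpoint of its change?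

We need conventions for what we are about to write down. For the energies, the level is B3LYP-D3(BJ)/ma-def2-SVP (with p functions on hydrogen) in a conductor-like polarizable continuum model of acetonitrile and the energies are given in electronic energy, unless something else is named; a barrier is counted from the complex of the two partners; the geometries were optimised in that medium too. For the bookkeeping of the bonds, the bond orders are of Wiberg's kind, in the IAO basis and the charges are IAO charges.

We start at the reactant end of the stretch and look at the two contacts of C6, the incoming fluorine on one hand and the bromine on the other. In the calculation, 2% into the stretch of the path in which the bonds change, the electronic energy at B3LYP-D3(BJ)/ma-def2-SVP (with p functions on hydrogen) in a conductor-like polarizable continuum model of acetonitrile stands at 13.1 kcal/mol above the complex of the two partners; F9-C6 is 2.40 Å long (bond order 0.07), C6-Br8 is 2.09 Å long (0.90).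

Next we look for the top. On its location, the transition state comes at 43% of the stretch of the path in which the bonds change. The atoms around C6 are worth writing out there as well: 43% into the stretch of the path in which the bonds change, the electronic energy at B3LYP-D3(BJ)/ma-def2-SVP (with p functions on hydrogen) in a conductor-like polarizable continuum model of acetonitrile stands at 20.4 kcal/mol above the complex of the two partners; F9-C6 is 2.01 Å long (bond order 0.31), C6-Br8 is 2.39 Å long (0.58). As for a verdict on its position, judged by how far the bond changes have come, the transition state is early.

Now the midpoints of the two bonds. For the new bond, F9-C6 is half changed at 57% of the stretch of the path in which the bonds change. For the bond to bromine, C6-Br8 is half changed at 49% of that stretch. On the shape of the whole, the path runs in one stage.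

Then we go to the product end of the stretch and look at the same two contacts of C6 again, with the energy beside them. The computed path shows that 98% into the stretch of the path in which the bonds change, the electronic energy at B3LYP-D3(BJ)/ma-def2-SVP (with p functions on hydrogen) in a conductor-like polarizable continuum model of acetonitrile stands at 1.6 kcal/mol below the complex of the two partners; F9-C6 is 1.43 Å long (bond order 0.83), C6-Br8 is 2.80 Å long (0.07).

That leaves the height of the climb, which we write in the corner of the board. The path's own level yields a 20.4 kcal/mol barrier in electronic energy above the complex of the two partners at B3LYP-D3(BJ)/ma-def2-SVP (with p functions on hydrogen) in a conductor-like polarizable continuum model of acetonitrile. A single-point energy on the same geometries gives a 20.2 kcal/mol barrier in electronic energy above the complex of the two partners at ωB97M-V/def2-TZVP//B3LYP-D3(BJ)/ma-def2-SVP (with p functions on hydrogen) in a conductor-like polarizable continuum model of acetonitrile.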